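`CC(C)/[CH:8]=[CH:1]/[CH2:5][Si:3](F)(F)F`

The reactant is built around a three-carbon chain: C5 is a methylene carbon that carries the trifluorosilyl group through Si3, C5 is joined to C1, and C1 is double-bonded to C8, which bears the isopropyl group. The step is drawn as `CC(C)/[CH:8]=[CH:1]/[CH2:5][Si:3](F)(F)F>>CC(C)[C@H:8]([CH:1]=[CH2:5])[Si:3](F)(F)F`. Si3-C5 breaks and Si3-C8 forms, while C5-C1 rises to a double bond and C1-C8 drops to a single bond. The product therefore ends in a vinyl group, and C8 carries that group, the isopropyl group, the silicon and one hydrogen. The step drawn here, read from left to right, is a 1,3-silyl shift of an allylsilane.

How high does the saddle point between the two minima stand? What becomes of that height when the kind of energy, the level or the medium is exchanged? And where does the step end, measured from its start?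

For the heights that come next, energies are given in electronic energy at ωB97M-V/def2-TZVP//B3LYP-D3(BJ)/def2-SVP in the gas phase, unless something else is named, and a barrier is counted from the minimum at the reactant end of the path. The calculation finds a barrier of 46.9 kcal/mol above the minimum at the reactant end of the path, in electronic energy at ωB97M-V/def2-TZVP//B3LYP-D3(BJ)/def2-SVP in the gas phase. Zero-point energy is the first term to enter, and the step then shows a barrier of 46.3 kcal/mol above the minimum at the reactant end of the path, in electronic energy with zero-point energy at ωB97M-V/def2-TZVP//B3LYP-D3(BJ)/def2-SVP in the gas phase. At B3LYP-D3(BJ)/def2-SVP in the gas phase, electronic energy with zero-point energy in place of electronic energy moves the barrier, counted from the minimum at the reactant end of the path, by 0.6 kcal/mol, which counts as about the same. Enthalpy comes next, with a barrier of 45.6 kcal/mol above the minimum at the reactant end of the path, in enthalpy at ωB97M-V/def2-TZVP//B3LYP-D3(BJ)/def2-SVP in the gas phase. At B3LYP-D3(BJ)/def2-SVP in the gas phase, enthalpy in place of electronic energy lowers the barrier, counted from the minimum at the reactant end of the path, by 1.3 kcal/mol. Free energy brings a barrier of 48.8 kcal/mol above the minimum at the reactant end of the path, in free energy (harmonic, 1 atm) at ωB97M-V/def2-TZVP//B3LYP-D3(BJ)/def2-SVP in the gas phase. At B3LYP-D3(BJ)/def2-SVP in the gas phase, free energy (harmonic, 1 atm) in place of electronic energy raises the barrier, counted from the minimum at the reactant end of the path, by 1.9 kcal/mol.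

The soft vibrations can be handled in another way: the treatment of low modes after Grimme gives each vibration an entropy between that of a harmonic oscillator and that of a free rotor, the softer the vibration the closer to the rotor, and it leaves zero-point energy and enthalpy harmonic. With this treatment the step shows a barrier of 47.7 kcal/mol above the minimum at the reactant end of the path, in free energy (low modes after Grimme, 1 atm) at ωB97M-V/def2-TZVP//B3LYP-D3(BJ)/def2-SVP in the gas phase. At B3LYP-D3(BJ)/def2-SVP in the gas phase, free energy (low modes after Grimme, 1 atm) in place of electronic energy moves the barrier, counted from the minimum at the reactant end of the path, by 0.8 kcal/mol, which counts as about the same. The standard state is the remaining choice, and the step then has a barrier of 48.8 kcal/mol above the minimum at the reactant end of the path, in free energy (harmonic, 1 M) at ωB97M-V/def2-TZVP//B3LYP-D3(BJ)/def2-SVP in the gas phase and a barrier of 47.7 kcal/mol above the minimum at the reactant end of the path, in free energy (low modes after Grimme, 1 M) at ωB97M-V/def2-TZVP//B3LYP-D3(BJ)/def2-SVP in the gas phase.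

The level of theory is exchanged next, on unchanged structures. Here, one set of structures, the saddle point and the minima on both sides as optimised at B3LYP-D3(BJ)/def2-SVP, gives a barrier in electronic energy above the minimum at the reactant end of the path in the gas phase of 46.2 kcal/mol at B3LYP-D3(BJ)/def2-SVP, 45.5 kcal/mol at M06-2X/6-311+G(d,p), 44.7 kcal/mol at M06-2X/6-31G(d), 45.7 kcal/mol at ωB97X-D/def2-SVP and 46.9 kcal/mol at ωB97M-V/def2-TZVP. Each of the other levels can also be placed beside the geometry's own. Set against B3LYP-D3(BJ)/def2-SVP, M06-2X/6-311+G(d,p)//B3LYP-D3(BJ)/def2-SVP moves the barrier, counted from the minimum at the reactant end of the path, by 0.7 kcal/mol, which counts as about the same, both in electronic energy in the gas phase. In turn, set against B3LYP-D3(BJ)/def2-SVP, M06-2X/6-31G(d)//B3LYP-D3(BJ)/def2-SVP lowers the barrier, counted from the minimum at the reactant end of the path, by 1.5 kcal/mol, both in electronic energy in the gas phase. Then, set against B3LYP-D3(BJ)/def2-SVP, ωB97X-D/def2-SVP//B3LYP-D3(BJ)/def2-SVP moves the barrier, counted from the minimum at the reactant end of the path, by 0.5 kcal/mol, which counts as about the same, both in electronic energy in the gas phase.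

Continuum models of the surroundings come last. Going from the gas phase to a conductor-like polarizable continuum model of acetonitrile at B3LYP-D3(BJ)/def2-SVP, in electronic energy, lowers the barrier, counted from the minimum at the reactant end of the path, by 1.9 kcal/mol. Next, going from the gas phase to the SMD (solvation model based on density) continuum model of acetonitrile at B3LYP-D3(BJ)/def2-SVP, in electronic energy, lowers the barrier, counted from the minimum at the reactant end of the path, by 1.9 kcal/mol. Then, going from the gas phase to the SMD (solvation model based on density) continuum model of toluene at B3LYP-D3(BJ)/def2-SVP, in electronic energy, moves the barrier, counted from the minimum at the reactant end of the path, by 0.5 kcal/mol, which counts as about the same.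

The step has a 2.7 kcal/mol reaction energy between the minima at the two ends of the path, in electronic energy at B3LYP-D3(BJ)/def2-SVP in the gas phase. It also shows a 4.1 kcal/mol reaction energy between the minima at the two ends of the path, in electronic energy at ωB97M-V/def2-TZVP//B3LYP-D3(BJ)/def2-SVP in the gas phase.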